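`C[C:9]1=[C:1](Br)[C@@H:11]2[O:7][C:8](=O)[C@@:4]1(C(F)(F)F)[CH:10]=[CH:2]2>>O=[C:8]=[O:7].C[c:9]1[c:4](C(F)(F)F)[cH:10][cH:2][cH:11][c:1]1Br`

`CS[C:1]1=[C:9](C)[C@@:4]2(C(F)(F)F)[C:8](=O)[O:7][C@@H:11]1[CH:2]=[CH:10]2>>O=[C:8]=[O:7].CS[c:1]1[cH:11][cH:2][cH:10][c:4](C(F)(F)F)[c:9]1C`

One class holds both reactions shown: taken from left to right as drawn, either one is a retro-Diels-Alder loss of carbon dioxide from the bicyclic adduct of a 2-pyrone and an alkyne.

The bromo member and the methylthio member share one bicyclic skeleton on the left-hand side: the bridgeheads C4 and C11 are linked by three bridges of two atoms each, namely the double bond C9-C1, the double bond C10-C2 and the ester bridge C8-O7. C4 carries the trifluoromethyl group and C9 a methyl group. The right-hand side of each reaction holds two molecules: carbon dioxide, built from C8, O7 and the carbonyl oxygen on C8, and a benzene ring of C1, C9, C4, C10, C2 and C11. Two bonds break, C4-C8 and C11-O7, and no pair of atoms is bonded on the right that is unbonded on the left. O7-C8 rises to a double bond in carbon dioxide. C4-C10, C4-C9, C2-C11 and C11-C1, single on the left, gain double-bond character in the benzene ring, and C10-C2 and C9-C1, double on the left, are bonds of that ring on the right.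

The one group that is changed stands on C1: a bromine atom in the bromo member, a methylthio group joined through sulfur in the methylthio member. On the left-hand side C1 is next to C11, an atom of the breaking C11-O7, and C9 stands between C1 and C4, an atom of the breaking C4-C8. On the right-hand side the group stands on C1 of the benzene ring, between C11 and C9.

One definition serves both members: right-hand side less left-hand side, taken between the separate, relaxed molecules of the two sides; structures are not part of the comparison: reactants and products are the gas-phase ones in both media; reaction energies are ranked with their signs, the more negative being the lower, and not ranked at 1.0 kcal/mol or less apart; neither the kind of energy nor the level changes: each number is an electronic reaction energy at B3LYP-D3(BJ)/def2-SVP.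

In the gas phase the reaction energy of the bromo member is -47.4 kcal/mol and that of the methylthio member -46.0 kcal/mol, so that the bromo member lies 1.4 kcal/mol lower.

In a conductor-like polarizable continuum model of acetonitrile the bromo member shows a reaction energy of -44.9 kcal/mol, the methylthio member one of -44.0 kcal/mol; with a difference of 0.9 kcal/mol no lower member is named.

On paper, the methylthio member's reaction forwards and the bromo member's backwards add up to an exchange, whose energy is the methylthio member's reaction energy less the bromo member's.

On going from the gas phase to the conductor-like model of acetonitrile the reaction energy of the bromo member shifts by +2.5 kcal/mol, the one of the methylthio member by +2.0 kcal/mol; the difference reads +1.4 kcal/mol in the gas phase and +0.9 kcal/mol in the conductor-like model of acetonitrile and so changes by 0.5 kcal/mol.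

In this class, where 326 pairs of 245 reactions are counted, the median shift of a reaction energy is 3.1 kcal/mol in size, the median change of a difference 0.3 kcal/mol; eight in ten differences change by 0.5 kcal/mol or less; 247 pairs can be ranked in the gas phase, and in the conductor-like model of acetonitrile the ranking is unchanged in 234, reversed in none and lost, as too close, in 13; this pair is part of that count.

In the case of one more pair from this class, the difference in the gas phase serves as the estimate in the conductor-like model of acetonitrile, to within 0.5 kcal/mol eight times out of ten; in 234 of the 247 ranked pairs the lower member stays the same; single reaction energies are shifted at least twice as much, 3.1 kcal/mol against 0.3 kcal/mol in the median; the accuracy of the continuum model is not what these counts test.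

Held against that rule, this pair's difference changes by 0.5 kcal/mol, within the rule's 0.5 kcal/mol; the ranking that can be given in the gas phase, with the bromo member lower, is too close to call in the conductor-like model of acetonitrile.

How often such an estimate holds was counted on some computed cases of the class; for further cases it may hold less often.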